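`C[Si-:3](C)[S@@H+:2]CCc1c(F)c(F)c(F)c(F)c1F`

Two bonds to track in this step: Si3-H2 forms and S2-H2 breaks. H2 moves from S2 to Si3, and that is the one hydrogen whose bonds change in the drawing. Drawn out, the step is `C[Si-:3](C)[S@@H+:2]CCc1c(F)c(F)c(F)c(F)c1F>>C[SiH:3](C)[S:2]CCc1c(F)c(F)c(F)c(F)c1F`

As drawn, from left to right, this step is a shift of a hydrogen from sulfur to silicon in the Lewis adduct of a silylene with a single thiol molecule, the second half of the insertion into the S-H bond, computed in the gas phase.

Reading the left side: S2 carries a formal plus charge and has three partners, H2, Si3 and a two-carbon chain. Si3 carries a formal minus charge and holds two methyl groups besides S2. The chain ends in a six-membered benzene ring with five fluorine atoms on it. Reading the right side: both formal charges are gone. S2 now has two partners, Si3 and the chain. Si3 has four: the two methyl groups, S2 and the former H2. Si3-S2 is drawn as a single bond on both sides, and the drawing leaves the ring and the chain alone. So the whole drawn change sits at three atoms: S2, H2 and Si3. The step has one reactant and one product, each a single molecule, made of the same atoms.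

The path itself has to come from the calculation, so the questions go to it one at a time. For all that comes next, the level is B3LYP-D3(BJ)/def2-SVP in the gas phase, the energies are given in electronic energy and a barrier is counted from the minimum at the reactant end of the path, unless something else is named. Also, by bond order is meant the Wiberg bond order in the IAO basis.

Take Si3-H2 and S2-H2 as the two bonds to read along the path. Once 23% of the stretch of the path in which the bonds change lies behind, the electronic energy at B3LYP-D3(BJ)/def2-SVP in the gas phase has come to 7.1 kcal/mol above the minimum at the reactant end of the path; Si3-H2 measures 2.11 Å (bond order 0.14), S2-H2 measures 1.39 Å (0.82).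

Where does the transition state lie? 59% of the stretch of the path in which the bonds change lies before the transition state.

How do the two bonds at H2 stand there, by length and by bond order? Once 59% of the stretch of the path in which the bonds change lies behind, the electronic energy at B3LYP-D3(BJ)/def2-SVP in the gas phase has come to 9.0 kcal/mol above the minimum at the reactant end of the path; Si3-H2 measures 1.71 Å (bond order 0.48), S2-H2 measures 1.59 Å (0.48).

Is that transition state early, central or late? Early or late is judged here by the bond orders: on average the two forming and breaking bonds have come 53% of their way at the transition state (early under 40%, late over 60%), which makes it central; the place on the way, in per cent of the stretch, is a second measure.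

How high is it? The calculation gives a barrier of 9.0 kcal/mol above the minimum at the reactant end of the path, in electronic energy at B3LYP-D3(BJ)/def2-SVP in the gas phase, next to a barrier of 12.3 kcal/mol above the minimum at the reactant end of the path, in electronic energy at ωB97M-V/def2-TZVP//B3LYP-D3(BJ)/def2-SVP in the gas phase.

Back to H2, with Si3-H2 and S2-H2 as the bonds to read once more on the other side of the transition state. Once 95% of the stretch of the path in which the bonds change lies behind, the electronic energy at B3LYP-D3(BJ)/def2-SVP in the gas phase has come to 1.5 kcal/mol above the minimum at the reactant end of the path; Si3-H2 measures 1.51 Å (bond order 0.84), S2-H2 measures 2.03 Å (0.11).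

At 95% of that stretch the path is not yet at its end: the energy there lies 54.7 kcal/mol above the minimum at the product end of the path. For the whole step there is a reaction energy that comes to -53.2 kcal/mol between the minima at the two ends of the path, in electronic energy at B3LYP-D3(BJ)/def2-SVP in the gas phase.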